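Question: for the step `CO[C:5](=[CH2:4])[O:7][CH2:9][C:2](c1ccc(C#N)cc1)=[CH2:8]>>CO[C:5]([CH2:4][CH2:8][C:2](c1ccc(C#N)cc1)=[CH2:9])=[O:7]`, with the saddle point and the minima on both sides optimised at B3LYP-D3(BJ)/def2-SVP in the gas phase, what barrier does each level of theory give, and how far does each lie from the barrier at the level of those geometries?

C4-C8 has to be made and O7-C9 has to be broken. C4 is the methylene end of the double bond on C5, and C5 also carries the methoxy group and O7. O7 is joined to C9, C9 to C2, and C2 carries the benzene ring with its cyano group and the double bond to the methylene end C8. Reading on to the product, C5-O7 rises to a double bond and C4-C5 drops to a single bond, which makes C5 the carbon of a methyl ester. C2-C8 drops to a single bond, and C9-C2 rises to a double bond. As drawn, from left to right, this step is a Claisen-type [3,3]-sigmatropic rearrangement of an allyl vinyl or allyl aryl ether, sulfide or amine. In the optimised saddle point, the six reacting atoms form a ring with the boat shape.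

Every level beyond the geometry's own is a single point on these structures. How high is the barrier at each of them, and what separates the two ends of the step? Unless something else is named, an energy here is an electronic energy at B3LYP-D3(BJ)/def2-SVP in the gas phase and a barrier is counted from the reactant at its lowest located minimum. The step starts from a barrier of 20.9 kcal/mol at B3LYP-D3(BJ)/def2-SVP in the gas phase, in electronic energy, above the reactant at its lowest located minimum.

The single points begin with a change of basis set, where the calculation arrives at a barrier of 21.9 kcal/mol at B3LYP/6-31G(d)//B3LYP-D3(BJ)/def2-SVP in the gas phase, in electronic energy, above the reactant at its lowest located minimum. Its partner in that basis set carries a barrier of 19.3 kcal/mol at B3LYP-D3(BJ)/6-31G(d)//B3LYP-D3(BJ)/def2-SVP in the gas phase, in electronic energy, above the reactant at its lowest located minimum. Back on the basis set of the geometries, a second functional yields a barrier of 22.1 kcal/mol at PBE0-D3(BJ)/def2-SVP//B3LYP-D3(BJ)/def2-SVP in the gas phase, in electronic energy, above the reactant at its lowest located minimum. A third functional on that basis set yields a barrier of 26.7 kcal/mol at ωB97X-D/def2-SVP//B3LYP-D3(BJ)/def2-SVP in the gas phase, in electronic energy, above the reactant at its lowest located minimum.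

Now the reaction energies, taken between the same two structures in the same order of levels. The geometry's own level comes to a reaction energy of -36.7 kcal/mol at B3LYP-D3(BJ)/def2-SVP in the gas phase, in electronic energy, between the reactant and the product, each at its lowest located minimum. The first single point stands at a reaction energy of -35.2 kcal/mol at B3LYP/6-31G(d)//B3LYP-D3(BJ)/def2-SVP in the gas phase, in electronic energy, between the reactant and the product, each at its lowest located minimum. Its partner in that basis set stands at a reaction energy of -38.1 kcal/mol at B3LYP-D3(BJ)/6-31G(d)//B3LYP-D3(BJ)/def2-SVP in the gas phase, in electronic energy, between the reactant and the product, each at its lowest located minimum. The second functional brings a reaction energy of -37.7 kcal/mol at PBE0-D3(BJ)/def2-SVP//B3LYP-D3(BJ)/def2-SVP in the gas phase, in electronic energy, between the reactant and the product, each at its lowest located minimum. The third functional brings a reaction energy of -38.7 kcal/mol at ωB97X-D/def2-SVP//B3LYP-D3(BJ)/def2-SVP in the gas phase, in electronic energy, between the reactant and the product, each at its lowest located minimum.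

That leaves the second half of the question: how far does each barrier lie from the one at the level of the geometries? In the changed basis set, with B3LYP-D3(BJ)/def2-SVP as the reference, B3LYP-D3(BJ)/6-31G(d)//B3LYP-D3(BJ)/def2-SVP gives a barrier, counted from the reactant at its lowest located minimum, that is 1.6 kcal/mol lower, in electronic energy in the gas phase. On the basis set of the geometries, with B3LYP-D3(BJ)/def2-SVP as the reference, PBE0-D3(BJ)/def2-SVP//B3LYP-D3(BJ)/def2-SVP gives a barrier, counted from the reactant at its lowest located minimum, that is 1.2 kcal/mol higher, in electronic energy in the gas phase. For the third functional, with B3LYP-D3(BJ)/def2-SVP as the reference, ωB97X-D/def2-SVP//B3LYP-D3(BJ)/def2-SVP gives a barrier, counted from the reactant at its lowest located minimum, that is 5.8 kcal/mol higher, in electronic energy in the gas phase.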